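Start with the drawing: `CC[C:1]#[N+:2][N-:6]/[C:8](C)=[N:3]/c1ccccc1>>CC[c:1]1[n:2][n:6][c:8](C)[n:3]1-c1ccccc1`. On the left, C1 carries an ethyl group and is triple-bonded to N2, which bears the formal positive charge. N6, next along the chain, bears the formal negative charge and is bonded to C8. C8 carries a methyl group and is double-bonded to N3, and N3 carries a phenyl group.

As drawn, from left to right, this step is a ring closure of an N-imidoyl nitrile imine to a 4H-1,2,4-triazole.

Which bond has to form? The two ends of the open chain are C1 and N3, and C1-N3 is the one bond that forms. The product holds a five-membered ring. No bond breaks in the drawing, and the ethyl, methyl and phenyl groups stay on their atoms. The open questions are how close the two ends have come at the transition state and how the bonds along the chain stand at that point.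

How long is the forming bond at the saddle point? The optimised structure has C1-N3 at 2.49 Å at the transition state, and the closed ring has C1-N3 at 1.39 Å at the product end of the path.

How far has the new bond come in electronic terms? Here by bond order is meant the Wiberg bond order in the IAO basis, by charge the IAO charge, at B3LYP-D3(BJ)/def2-SVP. In these terms, C1-N3 stands at 10% of its change in bond order at the transition state, with C1-N3 with a bond order of 0.16.

And the bonds along the chain, at that same point? The calculation finds C1-N2 with a bond order of 2.30, N6-C8 with a bond order of 1.20 and C8-N3 with a bond order of 1.63.

Has charge shifted at the two ends of the new bond? The carbon end appears as C1 with a charge of 0.09 e at the reactant end of the path, beside C1 with a charge of 0.15 e at the transition state. The nitrogen end appears as N3 with a charge of -0.37 e at the reactant end of the path, beside N3 with a charge of -0.35 e at the transition state.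

Where between reactant and product does this structure lie, and is anything met on the way? The saddle point is early, and the path runs in one stage.

How high is the climb to it? For the energies, the setting, unless another is named: free energy (harmonic, 1 atm), ωB97M-V/def2-TZVP//B3LYP-D3(BJ)/def2-SVP, the gas phase, with a barrier measured from the reactant at its lowest located minimum. The calculation gives a barrier that comes to 4.5 kcal/mol above the reactant at its lowest located minimum, in free energy (harmonic, 1 atm) at ωB97M-V/def2-TZVP//B3LYP-D3(BJ)/def2-SVP in the gas phase.

Where does the step end? Closing the ring brings a reaction energy that comes to -54.3 kcal/mol between the reactant and the product, each at its lowest located minimum, in free energy (harmonic, 1 atm) at ωB97M-V/def2-TZVP//B3LYP-D3(BJ)/def2-SVP in the gas phase.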